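The ylide `[CH2-:6]/[N+:1](C)=[CH:5]/C#N` is drawn with a positive N1 that bears a methyl group. On one side of N1 stands the methylene carbon C6 with its negative charge, on the other the carbon C5, which bears a cyano group. In the alkyne `C[C:7]#[C:4]C=O`, C4 bears the aldehyde group and C7 a methyl group. The product `CC1=C(C=O)[C@H](C#N)N(C)C1` is a five-membered ring without formal charges.

Which bonds must change? C5-C4 forms and C6-C7 forms, and that closes the ring. The triple bond C4-C7 drops to a double bond, and the double bond N1-C5 drops to a single bond.

How high should the barrier be? The forecaster reasoned that the ylide is a reactive dipole and that the aldehyde polarises the alkyne. It reasoned that the frontier orbitals of the two molecules would therefore lie close in energy. The cyano group was expected to take away some of the ylide's nucleophilic character, and the methyl group on C7 was expected to add some resistance. The forecaster concluded that the approach would still cost some energy.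

What should the reaction release? The forecaster argued that two new single bonds would be bought at the price of one part of a triple bond. It reasoned that the charge separation of the ylide would be quenched in the ring, and it thought that the aldehyde would stay conjugated with the new double bond.

A convention comes before any energy: barriers are counted from the separated molecules; unless something else is named they are given in electronic energy, in the gas phase, at ωB97M-V/def2-TZVP//B3LYP-D3(BJ)/def2-SVP. For the saddle point the calculation finds a barrier of -0.2 kcal/mol in electronic energy above the separated molecules at ωB97M-V/def2-TZVP//B3LYP-D3(BJ)/def2-SVP in the gas phase. On that quantity, the blind forecast of 8.0 kcal/mol for the barrier in electronic energy above the separated molecules at ωB97M-V/def2-TZVP//B3LYP-D3(BJ)/def2-SVP in the gas phase lies 8.2 kcal/mol over the calculated value.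

The two sides of the reaction are separated by a reaction energy in electronic energy between the separate, relaxed molecules of the two sides at ωB97M-V/def2-TZVP//B3LYP-D3(BJ)/def2-SVP in the gas phase that comes to -80.8 kcal/mol. The blind forecast of -60.0 kcal/mol for the reaction energy in electronic energy between the separate, relaxed molecules of the two sides at ωB97M-V/def2-TZVP//B3LYP-D3(BJ)/def2-SVP in the gas phase lies 20.8 kcal/mol over the calculated value.

What does the same saddle point give in other kinds of energy? Zero-point energy is the vibrational energy that a molecule keeps even in its lowest state. With it included the result is a barrier of 1.4 kcal/mol in electronic energy with zero-point energy above the separated molecules at ωB97M-V/def2-TZVP//B3LYP-D3(BJ)/def2-SVP in the gas phase. The next kind yields a barrier of 0.8 kcal/mol in enthalpy above the separated molecules at ωB97M-V/def2-TZVP//B3LYP-D3(BJ)/def2-SVP in the gas phase.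

Then comes the free energy: going from electronic energy to free energy (harmonic, 1 atm) at B3LYP-D3(BJ)/def2-SVP in the gas phase raises the barrier, counted from the separated molecules, by 14.7 kcal/mol. The optimised structures lead to a barrier of 14.5 kcal/mol in free energy (harmonic, 1 atm) above the separated molecules at ωB97M-V/def2-TZVP//B3LYP-D3(BJ)/def2-SVP in the gas phase.

What does the treatment of the low modes do? It leaves a barrier of 14.6 kcal/mol in free energy (low modes after Grimme, 1 atm) above the separated molecules at ωB97M-V/def2-TZVP//B3LYP-D3(BJ)/def2-SVP in the gas phase.

The standard state remains, and with it the same saddle point stands at a barrier of 12.8 kcal/mol in free energy (low modes after Grimme, 1 M) above the separated molecules at ωB97M-V/def2-TZVP//B3LYP-D3(BJ)/def2-SVP in the gas phase.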